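`O=[CH:1][CH:2](O)[C:3](O)=[O:9]`

Two bonds have to change hands: C1-O9 forms and C2-C1 breaks. The reactant is `O=[CH:1][CH:2](O)[C:3](O)=[O:9]`. In it the formyl carbon C1 is attached to C2, and C2 also carries a hydroxyl group and the carboxyl carbon C3. O9 is the doubly bonded oxygen on C3.

Where does the formyl group end up? In the product, `O=[CH:1][O:9]/[C:3](O)=[CH:2]/O`, C1 is bonded to O9. As drawn, C2-C3 rises to a double bond and C3-O9 drops to a single bond. The whole step reads `O=[CH:1][CH:2](O)[C:3](O)=[O:9]>>O=[CH:1][O:9]/[C:3](O)=[CH:2]/O`.

Which atoms take part at the saddle point? C1 leaves C2 and arrives at O9, and C3 links these two atoms. At the saddle point the reacting atoms C1, C2, C3 and O9 form a ring of four atoms.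

On which structures do the energies rest? The saddle point and the minima on both sides of it were optimised at B3LYP-D3(BJ)/def2-SVP, and every other level is a single point on those structures. As the convention for the energies, the level is B3LYP-D3(BJ)/def2-SVP in the gas phase and the energies are given in electronic energy, unless something else is named; a barrier is counted from the minimum at the reactant end of the path.

How high is the barrier at the level of the geometries, and what do the two other levels give for it? According to the calculation, the barrier in electronic energy above the minimum at the reactant end of the path in the gas phase, always with the saddle point and the minima on both sides as optimised at B3LYP-D3(BJ)/def2-SVP, comes to 60.7 kcal/mol at B3LYP-D3(BJ)/def2-SVP, 60.6 kcal/mol at B3LYP/def2-SVP and 62.0 kcal/mol at M06-2X/def2-TZVP.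

What does the step cost or return between its two minima? At the level of the geometries the computed result is a 22.9 kcal/mol reaction energy in electronic energy between the minima at the two ends of the path at B3LYP-D3(BJ)/def2-SVP in the gas phase. With the dispersion term left out of the name, the single points yield a 22.1 kcal/mol reaction energy in electronic energy between the minima at the two ends of the path at B3LYP/def2-SVP//B3LYP-D3(BJ)/def2-SVP in the gas phase. The third level, other in functional and in basis set, has a 20.3 kcal/mol reaction energy in electronic energy between the minima at the two ends of the path at M06-2X/def2-TZVP//B3LYP-D3(BJ)/def2-SVP in the gas phase.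

By how much does each of the other levels shift the barrier against the level of the geometries? For this one saddle point, in electronic energy in the gas phase, the change from B3LYP-D3(BJ)/def2-SVP to B3LYP/def2-SVP//B3LYP-D3(BJ)/def2-SVP moves the barrier, counted from the minimum at the reactant end of the path, by 0.1 kcal/mol, which counts as about the same. Then, for the remaining level, in electronic energy in the gas phase, the change from B3LYP-D3(BJ)/def2-SVP to M06-2X/def2-TZVP//B3LYP-D3(BJ)/def2-SVP raises the barrier, counted from the minimum at the reactant end of the path, by 1.3 kcal/mol.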